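How far apart do the two reacting carbons stand at the saddle point, and how high is the barrier there?

The step as drawn is `C(Oc1cc(Cl)c2c(CC[C@@]3([C@@H](O)[C@H](C=C(C3=O)Cl)O)O2)[c:9]1)[CH:1]=[CH2:2]>>[CH2:2]1[CH:1]COc2[c:9]1c1c(O[C@]3([C@@H](O)[C@H](C=C(C3=O)Cl)O)CC1)c(c2)Cl`.

The change drawn is a closure of a six-membered ring by an aryl radical on an allyl group.

Which bonds have to change? C2-C9 forms between the aryl radical carbon C9 and the terminal carbon C2 of the allyl group, and C2-C1 falls to a single bond. In the reactant the unpaired electron sits on C9; in the product it sits on C1.

Which groups stand next to the reacting atoms? C9 lies in the benzene ring between the carbon that bears the allyl ether oxygen and the carbon that bears a methylene of the two-carbon bridge. The ring chlorine stands para to C9. C2 is a methylene end, and C1 carries one hydrogen and the methylene bound to the ether oxygen.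

How long are the two bonds at the transition state? The computation yields C2-C9 of length 2.36 Å at the saddle point, alongside C2-C1 at 1.34 Å at the transition state.

What do the same two bonds measure in the drawn species? The reactant double bond shows a C2-C1 separation of 1.32 Å at the path's reactant end. The product has C2-C9 measuring 1.51 Å at the product end of the path, alongside C2-C1 at 1.48 Å at the path's end.

How high is the climb, and where does the step finish? For what comes next, gas-phase electronic energy is meant, counted from the starting minimum.

OrbMol v2 (a neural network potential) supplied both geometries and energies.

This step has a barrier of 4.9 kcal/mol. The path was traced from one initial conformer.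

Its balance is a -40.2 kcal/mol reaction energy from start to end of the path. The potential aims to copy ωB97M-V with def2-TZVPD.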